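If a saddle point is one structure, what do people mean by "the barrier" of this step, and how can it be quoted as several numbers?

Let us start with the bonds, because everything else hangs on them. One bond has to be made and two have to be broken in `C[C:2](C)([CH2:5]C#N)[N+:6](=[O:9])[O-:3]>>C[C:2](C)=[CH:5]C#N.[N:6](=[O:9])[OH:3]`: H5-O3 forms, H5-C5 breaks and C2-N6 breaks. The step drawn here, read from left to right, is a five-centre loss of nitrous acid from a nitroalkane.

Now read the left side of the drawing atom by atom. C2 carries two methyl groups and the nitrogen N6. Its neighbour C5 carries H5 and the cyano group. O3 is bonded to N6, and on the right it holds the former H5. Between the two carbons, C5-C2 rises to a double bond.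

That describes the change, and your question begins here. How high is the saddle point on the way there? What kind of energy is that height, and what is it counted from? How far does the number move when another method is applied to the same structures? And how far does it move when the molecule is placed in a continuum solvent?

We need a convention before any number can mean something: the level is ωB97M-V/def2-TZVP//B3LYP-D3(BJ)/def2-SVP in the gas phase, the energies are given in electronic energy and a barrier is counted from the reactant at its lowest located minimum, unless something else is named. On that footing, the calculation gives the step a 42.1 kcal/mol barrier in electronic energy above the reactant at its lowest located minimum at ωB97M-V/def2-TZVP//B3LYP-D3(BJ)/def2-SVP in the gas phase.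

Now for the method. What do the various levels make of this one saddle point? In the calculation, keeping the structures of the saddle point and of the minima on both sides as B3LYP-D3(BJ)/def2-SVP gave them, the barrier in electronic energy above the reactant at its lowest located minimum in the gas phase is 38.0 kcal/mol at B3LYP-D3(BJ)/def2-SVP, 46.3 kcal/mol at M06-2X/6-31G(d), 43.1 kcal/mol at M06-2X/def2-TZVP, 42.2 kcal/mol at ωB97X-D/def2-TZVP and 42.1 kcal/mol at ωB97M-V/def2-TZVP.

Each of these can also be read as a shift from the level that produced the geometries. Take them one at a time. Set against B3LYP-D3(BJ)/def2-SVP, M06-2X/6-31G(d)//B3LYP-D3(BJ)/def2-SVP raises the barrier, counted from the reactant at its lowest located minimum, by 8.3 kcal/mol; both barriers are in electronic energy in the gas phase. Set against B3LYP-D3(BJ)/def2-SVP, M06-2X/def2-TZVP//B3LYP-D3(BJ)/def2-SVP raises the barrier, counted from the reactant at its lowest located minimum, by 5.1 kcal/mol; both barriers are in electronic energy in the gas phase. Set against B3LYP-D3(BJ)/def2-SVP, ωB97X-D/def2-TZVP//B3LYP-D3(BJ)/def2-SVP raises the barrier, counted from the reactant at its lowest located minimum, by 4.2 kcal/mol; both barriers are in electronic energy in the gas phase.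

The medium comes last. Take one solvent, treated with two continuum models. Going from the gas phase to a conductor-like polarizable continuum model of acetonitrile at B3LYP-D3(BJ)/def2-SVP, in electronic energy, moves the barrier, counted from the reactant at its lowest located minimum, by 0.5 kcal/mol: the two values count as about the same. Going from the gas phase to the SMD (solvation model based on density) continuum model of acetonitrile at B3LYP-D3(BJ)/def2-SVP, in electronic energy, moves the barrier, counted from the reactant at its lowest located minimum, by 0.2 kcal/mol: the two values count as about the same.

Then take a second solvent, again with two models. Going from the gas phase to a conductor-like polarizable continuum model of toluene at B3LYP-D3(BJ)/def2-SVP, in electronic energy, moves the barrier, counted from the reactant at its lowest located minimum, by 0.1 kcal/mol: the two values count as about the same. Going from the gas phase to the SMD (solvation model based on density) continuum model of toluene at B3LYP-D3(BJ)/def2-SVP, in electronic energy, moves the barrier, counted from the reactant at its lowest located minimum, by 0.3 kcal/mol: the two values count as about the same.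

Finally, where does the step lead? The right side of the drawing holds `CC(C)=CC#N` and `O=NO`, and that end of the path has an energy too.

The step has a reaction energy of 14.2 kcal/mol in electronic energy between the minima at the two ends of the path at B3LYP-D3(BJ)/def2-SVP in the gas phase. It also has a reaction energy of 12.0 kcal/mol in electronic energy between the minima at the two ends of the path at ωB97M-V/def2-TZVP//B3LYP-D3(BJ)/def2-SVP in the gas phase.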